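You begin with the bonds that have to be made and broken, and the atom labels in this reaction name them: `[CH3:7][OH:1].COC(C/[CH:5]=[N:2]/C)OC>>[CH2:7]=[O:1].COC(C[CH2:5][NH:2]C)OC`. As drawn, from left to right, this step is an uncatalysed transfer of two hydrogens from an alcohol to an imine. Which bonds are made? H7-C5 forms, and H1-N2 forms. Which are broken? H7-C7 breaks, and O1-H1 breaks, both in the alcohol. What is that alcohol? It is methanol, `[CH3:7][OH:1]`: C7 carries three hydrogens, H7 among them, and O1 carries H1. Its partner is the imine `C/[N:2]=[CH:5]/CC(OC)OC`. A double bond joins C5 and N2, and N2 bears a methyl group. C5 bears one hydrogen and a methylene group, and that methylene group leads on to a carbon with two methoxy groups. What stands on the right? C7-O1 rises to a double bond. That gives formaldehyde, `[CH2:7]=[O:1]`. C5-N2 drops to a single bond. That gives the amine `C[NH:2][CH2:5]CC(OC)OC`, where N2 holds the former H1, its methyl group and C5, and C5 holds two hydrogens. The geometries are those optimised in the gas phase, and a solvent model enters by single-point energies on them; all barriers rest on electronic energies from B3LYP-D3(BJ)/def2-SVP; a barrier is counted from the separated molecules. This step has a barrier of 18.6 kcal/mol in the gas phase and one of 19.4 kcal/mol in a conductor-like polarizable continuum model of toluene: a change of +0.8 kcal/mol. In the class as counted, 167 steps, a median shift of +0.8 kcal/mol is found, and a span of +0.4 kcal/mol to +1.1 kcal/mol for eight of ten; this step is one of the counted; it lies within that span. With a further step of the class in view, add 0.8 kcal/mol to its barrier in the gas phase to estimate the one in the conductor-like model of toluene; the margin on that is 0.4 kcal/mol, the farthest that the span runs from its median; the margin is on the shift alone, not on how true the continuum model is. Put to this step, the rule gives 18.6 kcal/mol plus 0.8 kcal/mol, or 19.4 kcal/mol: to the tenth the barrier computed in the conductor-like model of toluene; without the 0.8 kcal/mol of the rule the gap is 0.8 kcal/mol. B3LYP-D3(BJ)/def2-SVP puts this step's gas-phase barrier too low: on the same geometries ωB97M-V/def2-TZVP gives 29.2 kcal/mol.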